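`CO[C:6](C)=[C:8]=O.COC[CH:1]=[O:9]>>COC[C@@H:1]1[C@@:6](C)(OC)[C:8](=O)[O:9]1`

`CO[C:6](C)=[C:8]=O.C[CH:1]=[O:9]>>CO[C@@:6]1(C)[C:8](=O)[O:9][C@@H:1]1C`

One class holds both reactions shown: taken from left to right as drawn, either one is a [2+2] cycloaddition of a ketene with a carbonyl compound to a beta-lactone.

Both reactions have the same ketene on the left-hand side: C6 carries a methoxy group and a methyl group and is doubly bonded to C8, which also bears the ketene oxygen. Beside the ketene stands an aldehyde, with C1 doubly bonded to O9. The right-hand side of each reaction is one molecule, a beta-lactone with a four-membered ring. That ring consists of C1, C6, C8 and O9. Two bonds appear there that the left-hand side lacks: C6-C1 forms between the ketene carbon C6 and the aldehyde carbon C1, and C8-O9 forms between the ketene carbon C8 and the aldehyde oxygen O9. C6-C8 drops to a single bond, and C1-O9 drops to a single bond; neither pair of atoms is parted. The one group that is changed is the substituent on C1: a methoxymethyl group in the methoxymethyl member, a methyl group in the methyl member. On the left-hand side it stands on the aldehyde carbon C1, on the right-hand side on the ring carbon C1, so on both sides it sits on an atom whose bonds change. The ether oxygen of the methoxymethyl group is separated from C1 by one methylene carbon.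

The same structures, those optimised at B3LYP-D3(BJ)/def2-SVP, are used at both levels; either member's reaction energy is a difference between the separate, relaxed molecules of the two sides: right-hand side less left-hand side; lower means more negative or less positive, and a lower member is named only where the two differ by more than 1.0 kcal/mol; neither the kind of energy nor the medium changes: each number is an electronic reaction energy in the gas phase.

At B3LYP-D3(BJ)/def2-SVP the reaction energy of the methoxymethyl member is -43.3 kcal/mol and that of the methyl member -41.8 kcal/mol; the methoxymethyl member's reaction energy is the lower of the two, by 1.5 kcal/mol.

At ωB97M-V/def2-TZVP, -44.9 kcal/mol is computed as the reaction energy of the methoxymethyl member, -43.3 kcal/mol as that of the methyl member: a difference of 1.6 kcal/mol, and the methoxymethyl member lies lower.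

The difference, the methyl member's reaction energy less the methoxymethyl member's, is itself a reaction energy: that of a formal exchange, the methyl member's reaction run forwards and the methoxymethyl member's run backwards.

The methoxymethyl member's reaction energy shifts by -1.6 kcal/mol between B3LYP-D3(BJ)/def2-SVP and ωB97M-V/def2-TZVP; the methyl member's shifts by -1.5 kcal/mol: the difference goes from +1.5 kcal/mol to +1.6 kcal/mol, a change of 0.1 kcal/mol.

For 461 pairs from 357 reactions of the class, a pair's difference changes by a median of 0.4 kcal/mol, against 0.8 kcal/mol for a reaction energy alone, both as sizes; in eight pairs out of ten the change is 0.9 kcal/mol or less; of 393 pairs with a lower member at B3LYP-D3(BJ)/def2-SVP, that member is still the lower at ωB97M-V/def2-TZVP in 382, the other one in none, and the call is too close in 11; that count includes this pair.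

For one more pair from the class, no correction is applied: the difference at B3LYP-D3(BJ)/def2-SVP is taken over at ωB97M-V/def2-TZVP, and eight times out of ten that misses by 0.9 kcal/mol or less; the ranking is kept in 382 of 393 ranked pairs; single reaction energies are shifted at least twice as much, 0.8 kcal/mol against 0.4 kcal/mol in the median; what is measured is the change of level, not the error of either level.

This pair: a change of 0.1 kcal/mol in the difference, within the 0.9 kcal/mol that covers eight pairs in ten; at B3LYP-D3(BJ)/def2-SVP as at ωB97M-V/def2-TZVP, the lower reaction energy belongs to the methoxymethyl member.

How often such an estimate holds was counted on some computed cases of the class; for further cases it may hold less often.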